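`C[Si](C)(C)C[C:4]#[C:2][CH2:8][O:5][C:9](C)=[CH2:7]>>C[Si](C)(C)C[C:4]([CH2:7][C:9](C)=[O:5])=[C:2]=[CH2:8]`

`COC(=O)C[C:4]#[C:2][CH2:8][O:5][C:9](C)=[CH2:7]>>COC(=O)C[C:4]([CH2:7][C:9](C)=[O:5])=[C:2]=[CH2:8]`

The two reactions drawn here belong to one class: read from left to right, each is a propargyl Claisen-type [3,3]-sigmatropic rearrangement to an allene.

The same six atoms do the work in both the (trimethylsilyl)methyl member and the (methoxycarbonyl)methyl member: C4, C2, C8, O5, C9 and C7. Each starting material is an ether of a propargylic alcohol. The methylene carbon C8 sits between the alkyne carbon C2 and the oxygen O5, and O5 is attached to C9, an alkene carbon that carries a methyl group and a double bond to the terminal methylene C7. In both reactions the new carbon-carbon bond C7-C4 forms and the O5-C8 bond breaks, and the reacting atoms make a ring of six. C9-O5 rises to a double bond, C7-C9 drops to a single bond, C8-C2 rises to a double bond, and the triple bond C2-C4 becomes a double bond. The one thing changed is the group on C4, an atom that gains a bond: a methylene carrying trimethylsilyl in the (trimethylsilyl)methyl member, and a methylene carrying a methyl ester in the (methoxycarbonyl)methyl member. Each product is an allene running through C8, C2 and C4, and C4 also holds the new side chain, in which the methylene C7 leads to the methyl ketone at C9.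

No lower barrier is named where the two lie within 1.0 kcal/mol; for either member a barrier is the height above the reactant at its lowest located minimum; every barrier below is an electronic energy in the gas phase; the energies at both levels rest on the geometries optimised at B3LYP-D3(BJ)/def2-SVP.

The (trimethylsilyl)methyl member comes to a barrier of 27.8 kcal/mol at B3LYP-D3(BJ)/def2-SVP, the (methoxycarbonyl)methyl member to one of 25.3 kcal/mol: the two lie 2.5 kcal/mol apart, and the (methoxycarbonyl)methyl member has the lower barrier.

At B3LYP-D3(BJ)/def2-TZVP, the (trimethylsilyl)methyl member has a barrier of 26.8 kcal/mol and the (methoxycarbonyl)methyl member one of 25.5 kcal/mol; the gap is 1.3 kcal/mol, and the lower barrier is the (methoxycarbonyl)methyl member's.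

Set against B3LYP-D3(BJ)/def2-SVP, B3LYP-D3(BJ)/def2-TZVP moves the (trimethylsilyl)methyl member's barrier by -1.0 kcal/mol and the (methoxycarbonyl)methyl member's by +0.2 kcal/mol; the (methoxycarbonyl)methyl member's barrier less the (trimethylsilyl)methyl member's makes a gap of -2.5 kcal/mol before the change and of -1.3 kcal/mol after, a move of 1.2 kcal/mol.

With 100 pairs of 73 reactions of this class counted, the sizes of the moves have these medians: 1.2 kcal/mol for a barrier, 0.3 kcal/mol for a gap; for eight of ten gaps the move is 0.5 kcal/mol or less; of the 77 pairs whose gap is called at B3LYP-D3(BJ)/def2-SVP, the order at B3LYP-D3(BJ)/def2-TZVP is the same in 75, the reverse in none and too close to call in 2; this pair is among those counted.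

With a further pair of the class in view, carry the gap over from B3LYP-D3(BJ)/def2-SVP to B3LYP-D3(BJ)/def2-TZVP unchanged and allow 0.5 kcal/mol, which covers eight cases of ten; against a gap's 0.3 kcal/mol, a barrier's own median move is 1.2 kcal/mol: twice as much or more; what is counted is what the change of level does to a pair's gap, not the error of either level.

This pair's own move of the gap, 1.2 kcal/mol, lies beyond the 0.5 kcal/mol that covers eight cases of ten; the (methoxycarbonyl)methyl member has the lower barrier at B3LYP-D3(BJ)/def2-SVP and at B3LYP-D3(BJ)/def2-TZVP alike: the order holds.

How often such an estimate holds was counted on some computed cases of the class; for further cases it may hold less often.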